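At the saddle point of this step, how far apart do the two carbons that end up bonded still stand? Let us put the structures on the board: `C[C:9](=[CH2:6])[N-:7][N+:1]#[C:2]c1ccoc1>>C[C:9]1=[N:7][N:1]=[C:2](c2ccoc2)[CH2:6]1`. As drawn, from left to right, this step is a 1,5-electrocyclisation of an N-vinyl nitrile imine.

On the left we have an open chain. C9 carries a methyl group and the methylene end, C6, and it is joined to N7, which bears the formal negative charge. N7 is bonded to N1, which bears the formal positive charge and a triple bond to C2, and C2 holds a furan ring. On the right the chain has closed into a five-membered ring with two neighbouring nitrogens.

Reading the drawing, one bond forms, C2-C6, and none breaks. C9-C6 drops to a single bond, N7-C9 rises to a double bond, and C2-N1 goes from triple to double. N7-N1 is drawn single on both sides.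

Two quantities will help us here: the charges are IAO charges and the bond orders are of Wiberg's kind, in the IAO basis, at B3LYP-D3(BJ)/def2-SVP. What do we want to ask? How long is the new bond at the top of the climb? How far have the neighbouring bonds moved by then? And does charge shift on the two carbons that meet?

At the saddle point the optimised structure has C2-C6 at 2.40 Å at the transition state, against C2-C6 at 1.51 Å at the product end of the path. The forming bond carries a C2-C6 bond order of 0.32 at the transition state. C2-C6 has covered 26% of the way to its product bond order, and the saddle point is early. The rest of the chain shows a C9-C6 bond order of 1.53 at the transition state, an N7-C9 bond order of 1.31 and a C2-N1 bond order of 1.95. Between the two nitrogens we find an N7-N1 bond order of 1.36. How many stages does the change take? Along the path the bonds change in one stage.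

Now the charges. The methylene end carries -0.38 e on C6 at the reactant end of the path and -0.38 e on C6 at the transition state. Its partner carries -0.02 e on C2 at the reactant end of the path and 0.03 e on C2 at the transition state.

How high is the climb, then? For the energies, the level here is ωB97M-V/def2-TZVP//B3LYP-D3(BJ)/def2-SVP in the gas phase and the kind of energy electronic energy, save where another is named; a barrier is measured from the reactant at its lowest located minimum. The calculation gives a barrier of 12.9 kcal/mol above the reactant at its lowest located minimum, in electronic energy at ωB97M-V/def2-TZVP//B3LYP-D3(BJ)/def2-SVP in the gas phase. And where does the step end? On the far side of the saddle point comes a reaction energy of -51.6 kcal/mol between the reactant and the product, each at its lowest located minimum, in electronic energy at ωB97M-V/def2-TZVP//B3LYP-D3(BJ)/def2-SVP in the gas phase.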